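In `N=[C:7]=[CH2:3].C/N=[CH:5]\[CH3:6]>>[H]/N=[CH:7]\[CH3:3].CN=[C:5]=[CH2:6]`, a nitrogen sits directly on each of C5 and C7, C5 carries the methyl carbon C6, and C7 carries the methylene end C3. What changes in this step is this: two carbon-hydrogen bonds form, two carbon-hydrogen bonds break, a carbon-carbon single bond becomes a double bond and a carbon-carbon double bond becomes a single bond; the class of this step holds steps that start from two molecules, taken from a public data set and computed anew, that share one pattern of such changes with it. The class takes in which changing bonds share an atom and leaves out all else in a structure; in size the members go up to 10 non-hydrogen atoms.

The ketenimine `[CH2:3]=[C:7]=N` has C7 as the central carbon of its chain, doubly bonded to C3 and to a nitrogen that bears one hydrogen, and these two double bonds are all that C7 has. The imine `[CH3:6]/[CH:5]=N\C` has H5 on C5, and a double bond joins C5 to a nitrogen that carries a methyl group. H6 is one of the three hydrogens on C6. Between the two molecules, C6-H6 breaks and C3-H6 forms, while C5-H5 breaks and C7-H5 forms. C6-C5 rises to a double bond, and C3-C7 drops to a single bond. At the saddle point the reacting atoms C3, H6, C6, C5, H5 and C7 form a ring of six atoms. The new imine `[H]/N=[CH:7]\[CH3:3]` has the former H5 on C7 and a methyl carbon, C3, that now holds H6. The new ketenimine `[CH2:6]=[C:5]=NC` has C5 as its central carbon and C6 as its methylene end.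

B3LYP-D3(BJ)/def2-SVP, gas phase, for energies, geometries and harmonic frequencies alike; in this class two molecules meet at the saddle point, and both barriers count from the separated molecules. A barrier with zero-point energy is the electronic barrier plus the change in the energy that vibrations retain at absolute zero. This step's barrier: 57.7 kcal/mol in electronic energy, 54.2 kcal/mol with zero-point energy; the correction is -3.5 kcal/mol. Among 74 steps of this class the correction runs from -4.0 kcal/mol to -2.7 kcal/mol in four cases of five, with -3.3 kcal/mol as its median; the step told here lies inside that range. With 3.3 kcal/mol taken off, the electronic barrier met the barrier with zero-point energy within 0.7 kcal/mol in at least four of five counted steps; the same serves for a further step of the class. On this step the rule predicts 54.4 kcal/mol, the calculation finds 54.2 kcal/mol, 0.2 kcal/mol away, inside the margin.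

How often such an estimate holds was counted on some computed cases of the class; for further cases it may hold less often.

B3LYP-D3(BJ)/def2-SVP puts this step's electronic barrier too low: on the same geometries ωB97M-V/def2-TZVP gives 67.9 kcal/mol.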